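The bonds to make and break can be read off the drawn reaction, `C[CH2:2][O:8][CH2:4][N:5]=O>>[O:8]=[CH2:4].C[CH2:2][N:5]=O`: C2-N5 forms, while C2-O8 and C4-N5 break. C4-O8 rises to a double bond. What does that amount to in the structures? The ethyl group, held through C2, leaves O8 and ends on N5, while C4 and O8 depart as `[CH2:4]=[O:8]`, with `C[CH2:2][N:5]=O` as the other product. One shape has to be stated: at the saddle point the reacting atoms C2, O8, C4 and N5 form a ring of four atoms.

Before trusting any number, a sceptic has to know where the structures came from. The saddle point and the minima on both sides were optimised at B3LYP-D3(BJ)/def2-SVP, and every other level here is a single point on those geometries. Three things are open. How high is the barrier at the geometry's own level? What does the step cost between its two ends? And how far does each number differ at the other levels?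

A convention is needed before an energy can mean anything: what follows is electronic energy at B3LYP-D3(BJ)/def2-SVP in the gas phase wherever nothing else is named, with each barrier counted from the minimum at the reactant end of the path. For the step as drawn, the calculation finds a barrier in electronic energy above the minimum at the reactant end of the path at B3LYP-D3(BJ)/def2-SVP in the gas phase that comes to 54.1 kcal/mol. The step also carries a reaction energy in electronic energy between the minima at the two ends of the path at B3LYP-D3(BJ)/def2-SVP in the gas phase that comes to 5.5 kcal/mol.

Those two numbers belong to one level, and the sceptic asks what becomes of them at another. The next level to examine shares its basis set with the geometry's own. Here the step shows a barrier in electronic energy above the minimum at the reactant end of the path at B3LYP/def2-SVP//B3LYP-D3(BJ)/def2-SVP in the gas phase that comes to 55.0 kcal/mol. Beside it stands a reaction energy in electronic energy between the minima at the two ends of the path at B3LYP/def2-SVP//B3LYP-D3(BJ)/def2-SVP in the gas phase that comes to 5.5 kcal/mol. How large is the shift in the barrier? In electronic energy in the gas phase, the change from B3LYP-D3(BJ)/def2-SVP to B3LYP/def2-SVP//B3LYP-D3(BJ)/def2-SVP moves the barrier, counted from the minimum at the reactant end of the path, by 1.0 kcal/mol, which counts as about the same.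

Two levels remain, and they share a basis set that differs from the one used so far. What comes out at the first of them? The computed answer for the saddle point is a barrier in electronic energy above the minimum at the reactant end of the path at M06-2X/def2-TZVP//B3LYP-D3(BJ)/def2-SVP in the gas phase that comes to 64.3 kcal/mol. For the two ends of the step, the answer is a reaction energy in electronic energy between the minima at the two ends of the path at M06-2X/def2-TZVP//B3LYP-D3(BJ)/def2-SVP in the gas phase that comes to 8.4 kcal/mol. Against the geometry's own level, in electronic energy in the gas phase, the change from B3LYP-D3(BJ)/def2-SVP to M06-2X/def2-TZVP//B3LYP-D3(BJ)/def2-SVP raises the barrier, counted from the minimum at the reactant end of the path, by 10.2 kcal/mol.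

The same three questions go to the last level. The calculation now yields a barrier in electronic energy above the minimum at the reactant end of the path at ωB97M-V/def2-TZVP//B3LYP-D3(BJ)/def2-SVP in the gas phase that comes to 61.2 kcal/mol. The step comes with a reaction energy in electronic energy between the minima at the two ends of the path at ωB97M-V/def2-TZVP//B3LYP-D3(BJ)/def2-SVP in the gas phase that comes to 6.7 kcal/mol. And the shift? In electronic energy in the gas phase, the change from B3LYP-D3(BJ)/def2-SVP to ωB97M-V/def2-TZVP//B3LYP-D3(BJ)/def2-SVP raises the barrier, counted from the minimum at the reactant end of the path, by 7.2 kcal/mol.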